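`COc1ccc([C:7]2=[CH:9][CH2:5][C:4](=O)[O:6][C@@H:1]2C)cc1`

Notes to self on this lactone. C1 carries a methyl group and is bonded to the ring oxygen O6 and to C7. C7 carries the methoxyphenyl ring and is double-bonded to C9. C9 is joined to the methylene carbon C5, and C5 to the carbonyl carbon C4, which closes the ring through O6.

The step as drawn: `COc1ccc([C:7]2=[CH:9][CH2:5][C:4](=O)[O:6][C@@H:1]2C)cc1>>COc1ccc(/[C:7]([CH:9]=[CH2:5])=[CH:1]\C)cc1.O=[C:4]=[O:6]`. The step drawn here, read from left to right, is a retro-hetero-Diels-Alder loss of carbon dioxide from a 3,6-dihydro-2-pyranone to a diene. C5-C4 and C1-O6 break. C5-C9 and C7-C1 rise to double bonds, O6-C4 rises to a double bond, and C9-C7 drops to a single bond.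

The forecaster reasoned that the ring should split through one cyclic transition state with no intermediate. The forecaster argued that stretching C1-O6 would build positive character at C1, and mistakenly thought it would be relayed through C7 into the aryl ring; C7 is the middle carbon of the allyl unit, so the charge would be shared with C9, not with that ring. The forecaster also wrongly supposed that breaking C5-C4 would instead leave charge on a plain methylene carbon, when C5 is in fact allylic, and from these premises it concluded that the carbon-oxygen bond should change first. The forecaster thought two ring bonds would have to loosen before the new double bonds formed, and it reasoned that the conjugation gained in the diene should offset part of that cost. The forecaster expected a central transition state.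

For the energies from here on: unless something else is named, an energy here is an electronic energy at B3LYP-D3(BJ)/def2-SVP in the gas phase, and a barrier is counted from the minimum at the reactant end of the path. The bond orders are of Wiberg's kind, in the IAO basis.

Now the path. The bonds to watch are C1-O6 and C5-C4. At 50% of the stretch of the path in which the bonds change the electronic energy at B3LYP-D3(BJ)/def2-SVP in the gas phase is 36.9 kcal/mol above the minimum at the reactant end of the path, with C5-C4 at 1.71 Å (bond order 0.68), C1-O6 at 2.19 Å (0.30).

Where does the transition state lie? The transition state comes at 54% of the stretch of the path in which the bonds change. On where the saddle point sits, the blind forecast that the transition state would be central holds: judged by how far the bond changes have come, the transition state is central.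

The computed climb is a barrier in electronic energy above the minimum at the reactant end of the path at B3LYP-D3(BJ)/def2-SVP in the gas phase that comes to 37.1 kcal/mol. Beside it stands a barrier in electronic energy above the minimum at the reactant end of the path at ωB97M-V/def2-TZVP//B3LYP-D3(BJ)/def2-SVP in the gas phase that comes to 42.5 kcal/mol. On the height, the blind forecast of 36.0 kcal/mol for the barrier in electronic energy above the minimum at the reactant end of the path at B3LYP-D3(BJ)/def2-SVP in the gas phase came out 1.1 kcal/mol too low, which counts as a hit.

Do C1-O6 and C5-C4 change together or one after the other? C1-O6 reaches half of its change at 40% of the stretch of the path in which the bonds change, and C5-C4 reaches half of its change at 62% of that stretch. C1-O6 is further along than C5-C4 at the transition state. The blind forecast that C1-O6 would change before C5-C4 along the path holds: along the path C1-O6 changes before C5-C4. Then the shape of the whole path: the forecast that the path would run in one stage holds: the path has a single stage.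

Now C5-C4 and C1-O6 once more. At 97% of the stretch of the path in which the bonds change the electronic energy at B3LYP-D3(BJ)/def2-SVP in the gas phase is 19.7 kcal/mol above the minimum at the reactant end of the path, with C5-C4 at 2.37 Å (bond order 0.09), C1-O6 at 2.48 Å (0.02). The point at 97% of that stretch is not the path's end: its energy stands 17.9 kcal/mol above the minimum at the product end of the path. The calculation gives a reaction energy in electronic energy between the minima at the two ends of the path at B3LYP-D3(BJ)/def2-SVP in the gas phase that comes to 1.8 kcal/mol.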